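What stands at the reactant end of the path, where every bond is still as drawn? It is one open chain, `C=C(CC(=O)OC)[N-][N+]#CC`, and the whole step, with its reacting atoms labelled, runs `COC(=O)C[C:8](=[CH2:7])[N-:3][N+:2]#[C:6]C>>COC(=O)C[C:8]1=[N:3][N:2]=[C:6](C)[CH2:7]1`.

As drawn, from left to right, this step is a 1,5-electrocyclisation of an N-vinyl nitrile imine.

Which atoms make up that chain? Reading from the methylene end, C7 is joined by a double bond to C8, C8 by a single bond to N3, N3 by a single bond to N2, and N2 by a triple bond to C6. N3 carries the formal negative charge and N2 the formal positive charge. These two charges sit on neighbouring nitrogen atoms, and the molecule as a whole is neutral.

What do the reacting atoms bear? C7 is a bare methylene end with two hydrogens. C6 carries a methyl group. C8 carries a side chain that ends in a methyl ester. A single methylene group separates the ester group from C8. N3 and N2 carry no substituent. The atoms of the side chain keep their bonds through the step.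

Which bond is new? The two ends of the chain, C6 and C7, are the atoms that meet. C6-C7 forms, and it is the one new bond of the step. Nothing breaks.

What becomes of the bonds already there? C8-C7 drops to a single bond. N3-C8 rises to a double bond. C6-N2, drawn as a triple bond in the reactant, is drawn as a double bond in the product. N3-N2 is drawn single at both ends of the step. The product carries no formal charge.

What is that product? It is `COC(=O)C[C:8]1=[N:3][N:2]=[C:6](C)[CH2:7]1`, with a five-membered ring of three carbon atoms and two nitrogen atoms. C7 is now a methylene group between C6 and C8. C6 still bears its methyl group, and C8 still bears the side chain with the ester group.

How far along the path between these two structures does the saddle point lie?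

Energies are electronic, at B3LYP-D3(BJ)/def2-SVP in the gas phase, counted from the minimum at the reactant end of the path; how far a bond has come means the share made of its change in Wiberg bond order between the path's two ends. This step's barrier is 17.1 kcal/mol and its reaction energy -41.9 kcal/mol. At the saddle point C6-C7 measures 2.41 Å (bond order 0.33).

The 104 steps of its class, computed alike, have a median of 26% for how far the forming bond has come at the saddle point, and eight of ten lie between 25% and 28%; here it is 26%: this step lies at that median. Of these steps the half with a reaction energy of -39.9 kcal/mol or under has its saddle points at a median of 26%, the other half at 27%: within a point of each other: in this class the two halves do not part; this step is of the more downhill half. Three classes computed alike, in the order of their median reaction energies, each with that median and with the median of how far the bonds have come at its saddle points: this step's own class, 104 steps: -39.9 kcal/mol, 26%; 50 steps of the kind a 1,3-dipolar cycloaddition of a nitrile oxide to a carbonyl group: -28.4 kcal/mol, 30%; 65 steps of the kind a sulfoxide syn elimination: +1.2 kcal/mol, 50%. Within 2 points of the median of this step's class: there lie eight of ten or more of its steps, and so much a next step of the class has to allow for. This step's reaction energy is better taken from ωB97M-V/def2-TZVP, which on the same geometries gives -52.4 kcal/mol. At ωB97M-V/def2-TZVP the median reaction energy for this step's class would be about -51 kcal/mol in place of -39.9 kcal/mol. At ωB97M-V/def2-TZVP the median reaction energy for the 1,3-dipolar cycloaddition of a nitrile oxide to a carbonyl group would be about -38 kcal/mol in place of -28.4 kcal/mol. At ωB97M-V/def2-TZVP the median reaction energy for the sulfoxide syn elimination would be about +10 kcal/mol in place of +1.2 kcal/mol.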